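Student: Which bonds change in this step, and what can its barrier tell me about a further step of the same class?

Tutor: Begin with the groups at the reacting atoms, as drawn: `C[CH2:7][C:6]1([Se@:2](C)=[O:5])CCCCC1>>C[CH:7]=[C:6]1CCCCC1.C[Se:2][OH:5]`. As drawn, from left to right, this step is a selenoxide syn elimination. The reactant `C[CH2:7][C:6]1([Se@:2](C)=[O:5])CCCCC1` is a cyclohexane in which the ring carbon C6 bears two substituents. One is the selenium atom Se2, a stereocentre as drawn, which carries a methyl group and the doubly bonded oxygen O5. The other is an ethyl group, attached through C7. C7 carries a methyl group and two hydrogens, one of which is H7, while C6 carries no hydrogen at all. In this step the C6-Se2 bond breaks and the H7-C7 bond breaks. H7 passes from C7 to O5, and the H7-O5 bond forms. C7-C6 rises to a double bond, and Se2-O5 drops to a single bond. One product is `C[CH:7]=[C:6]1CCCCC1`, ethylidenecyclohexane, with C7 now doubly bonded to the ring carbon C6. The other is `C[Se:2][OH:5]`, in which Se2 carries the methyl group and O5, and O5 bears the former H7.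

Every barrier is taken from the reactant at its lowest located minimum; one level serves throughout, B3LYP-D3(BJ)/def2-SVP, and the energies are electronic; a solvent model enters by single points alone, on the geometries optimised in the gas phase. This step has a barrier of 19.6 kcal/mol in a conductor-like polarizable continuum model of acetonitrile and one of 19.2 kcal/mol in the SMD (solvation model based on density) continuum model of acetonitrile: the change of model shifts the barrier by -0.4 kcal/mol. Taking the 148 counted steps of the class together, eight of ten shifts lie from -0.7 kcal/mol to -0.1 kcal/mol, around a median of -0.4 kcal/mol; this step is one of the counted; it lies within that span. When a further step of the class is taken up, the barrier in the conductor-like model of acetonitrile less 0.4 kcal/mol serves as the estimate of the one in the SMD model of acetonitrile, in most cases within 0.3 kcal/mol, the span's greatest distance from the median; such a margin leaves each model's own error aside; more than half of the median shift is margin here (0.3 kcal/mol of 0.4 kcal/mol): the direction carries to a further step, the size much less so. For the step at hand, 19.6 kcal/mol less 0.4 kcal/mol gives 19.2 kcal/mol, the very value computed in the SMD model of acetonitrile, to the tenth; without the 0.4 kcal/mol of the rule the gap is 0.4 kcal/mol.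

How often such an estimate holds was counted on some computed cases of the class; for further cases it may hold less often.

On the same geometries the more reliable ωB97M-V/def2-TZVP puts this step's gas-phase barrier 7.9 kcal/mol higher than B3LYP-D3(BJ)/def2-SVP does.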